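`[CH2:9]=[N+:7]=[N-:5].FC(F)(F)[C:2]#[N:4]>>FC(F)(F)[C:2]1=[N:4][N:5]=[N:7][CH2:9]1`

`[CH2:9]=[N+:7]=[N-:5].C1COC([C:2]#[N:4])O1>>C1COC([C:2]2=[N:4][N:5]=[N:7][CH2:9]2)O1`

The two reactions drawn here belong to one class: read from left to right, each is a 1,3-dipolar cycloaddition of a diazo compound to a cyano group.

The trifluoromethyl member and the 1,3-dioxolan-2-yl member share one reagent, diazomethane, a chain of three heavy atoms: the methylene carbon C9, the central nitrogen N7 with a formal positive charge, and the terminal nitrogen N5 with a formal negative charge. The second molecule in each member carries a cyano group, in which C2 is triple-bonded to N4. In both reactions two bonds form, C9-C2 and N5-N4, and no bond breaks. C9-N7 drops to a single bond, and C2-N4 is drawn double in the product. The one group that is changed stands on C2, an atom that gains a bond. In the trifluoromethyl member it is a carbon bearing three fluorine atoms. In the 1,3-dioxolan-2-yl member it is a saturated five-membered ring, joined to C2 through the ring carbon that lies between the two oxygen atoms. Each product is a five-membered ring running C2, N4, N5, N7, C9, with the changed group on C2 and no formal charges.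

The numbers compared are electronic energies at B3LYP-D3(BJ)/def2-SVP; the two barriers have the same kind of zero: the separated molecules; one set of geometries, from the gas phase, serves both media; a gap is called only where it is larger than 1.0 kcal/mol.

The trifluoromethyl member's barrier stands at 7.3 kcal/mol and the 1,3-dioxolan-2-yl member's at 12.7 kcal/mol in the gas phase, a gap of 5.4 kcal/mol with the trifluoromethyl member as the lower.

The barriers in a conductor-like polarizable continuum model of acetonitrile are 4.2 kcal/mol for the trifluoromethyl member and 11.6 kcal/mol for the 1,3-dioxolan-2-yl member; the trifluoromethyl member's is the lower by 7.4 kcal/mol.

Set against the gas phase, the conductor-like model of acetonitrile moves the trifluoromethyl member's barrier by -3.1 kcal/mol and the 1,3-dioxolan-2-yl member's by -1.1 kcal/mol; with its sign, as the 1,3-dioxolan-2-yl member's barrier less the trifluoromethyl member's, the gap reads +5.4 kcal/mol and then +7.4 kcal/mol: a move of 2.0 kcal/mol.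

Taking the counted pairs of the class together, 32 pairs of 31 reactions, barriers move by 0.9 kcal/mol in the median, gaps by 1.0 kcal/mol, each taken without its sign; in eight of ten pairs the gap moves by 2.3 kcal/mol at most; where the gap is called in the gas phase, in 23 pairs, the order holds in the conductor-like model of acetonitrile in 20, turns in none and is too close to call in 3; this pair is among those counted.

Where a further pair of the class comes in, the gap in the gas phase stands for the gap in the conductor-like model of acetonitrile, give or take 2.3 kcal/mol in eight cases of ten; a single barrier moves no further here than a gap: 0.9 kcal/mol in the median against 1.0 kcal/mol; these numbers leave aside how near the continuum model comes to the truth.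

This pair's gap moves by 2.0 kcal/mol, within the allowance of 2.3 kcal/mol; the pair's order holds: the trifluoromethyl member has the lower barrier in the gas phase and in the conductor-like model of acetonitrile.

How often such an estimate holds was counted on some computed cases of the class; for further cases it may hold less often.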